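The forecaster could see the structures, the bonds that change, the level and the medium. It could see no number from the calculation. I start from the same place and write the reaction down: `C=[C:7](C)[CH:3]=O.N/[CH:1]=[CH:8]\O>>C=[C:7](C)[CH:8](O)[CH:1](N)[CH:3]=O`. Partner A is `C=[C:7](C)[CH:3]=O`, which bears C3 and C7, and partner B is `N/[CH:1]=[CH:8]\O`, which bears C1 and C8.

I read the drawn atoms one by one. In partner A, C7 carries a methylene end and a methyl group, and it is joined to C3, the aldehyde carbon. In partner B, C1 bears the amino group, C8 bears the hydroxyl group, and the two carbons share a double bond. In the drawn product, C3 sits on C1 and C7 sits on C8. Two bonds form, C7-C8 and C3-C1. One breaks, C7-C3. C8-C1 drops to a single bond. The reacting atoms C7, C3, C1 and C8 make a ring of four atoms at the transition state. I commit to that reading.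

Now the forecaster's line of thought. The forecaster reasoned that this was a formal insertion of the C8-C1 double bond into the C7-C3 single bond. It reasoned that four-centre insertions of this kind were disfavoured thermally. It expected the aldehyde group to ease the cost by stabilising partial negative charge at C3 as C7-C3 lengthened, a mistaken premise, since C3 is the carbonyl carbon itself and an aldehyde stabilises such charge on its oxygen or its α carbon instead. The forecaster judged that C1 would be the carbon best able to donate toward C3. It expected C3-C1 to be the more advanced contact. It expected C7-C3 to be stretched past its normal length and still unsevered. The forecaster argued that the bond-breaking component would keep the geometry close to midway. It concluded that the transition state would be central. It guessed a figure for the barrier and for both of those lengths.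

The height comes first. What follows is electronic energy at M06-2X/def2-TZVP on geometries from B3LYP-D3(BJ)/def2-SVP in the gas phase wherever nothing else is named, with each barrier counted from the separated molecules. The calculation yields a barrier in electronic energy above the separated molecules at M06-2X/def2-TZVP//B3LYP-D3(BJ)/def2-SVP in the gas phase that comes to 51.3 kcal/mol. The blind forecast of 62.0 kcal/mol for the barrier in electronic energy above the separated molecules at M06-2X/def2-TZVP//B3LYP-D3(BJ)/def2-SVP in the gas phase lies 10.7 kcal/mol over the calculated value.

Now the C3-C1 contact. The optimised structure has a C3-C1 distance of 1.60 Å at the transition state. The forecast of 2.05 Å for C3-C1 is 0.45 Å longer than the calculated value. I set that beside a C3-C1 distance of 1.52 Å at the product end of the path.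

I turn to C7-C3, the bond that breaks. Two distances frame it: a C7-C3 distance of 1.49 Å at the reactant end of the path and a C7-C3 distance of 1.80 Å at the transition state. The forecast of 2.10 Å for C7-C3 is 0.30 Å longer than the calculated value.

That leaves C7-C8. I find a C7-C8 distance of 2.05 Å and a C7-C8 distance of 1.51 Å at the product end of the path. Setting the two new contacts side by side, C3-C1 at the transition state, 1.60 Å, is shorter than C7-C8, 2.05 Å.

What do the frontier orbitals offer? Partner A has the HOMO of partner A at -7.1 eV at B3LYP-D3(BJ)/def2-SVP and the LUMO of partner A at -1.9 eV at B3LYP-D3(BJ)/def2-SVP. Partner B has the HOMO of partner B at -5.9 eV at B3LYP-D3(BJ)/def2-SVP and the LUMO of partner B at 1.1 eV at B3LYP-D3(BJ)/def2-SVP. Across the pair, the gap from the HOMO of partner A to the LUMO of partner B at B3LYP-D3(BJ)/def2-SVP, 8.2 eV, is larger than the gap from the HOMO of partner B to the LUMO of partner A at B3LYP-D3(BJ)/def2-SVP, 4.1 eV.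

Next comes the flow of charge. Bond orders are Wiberg bond orders in the IAO basis and charges are IAO charges, at B3LYP-D3(BJ)/def2-SVP. Partner B has given up 0.31 e of charge at the transition state, and partner A has taken up 0.31 e of charge at the transition state. On the amino-bearing carbon I read -0.16 e on C1 at the reactant end of the path and -0.10 e on C1 at the transition state. On the hydroxyl-bearing carbon I read 0.07 e on C8 at the reactant end of the path and 0.20 e on C8 at the transition state.

How far has each bond come? The three orders I need are a C3-C1 bond order of 0.84, a C7-C3 bond order of 0.61 and a C7-C8 bond order of 0.38. I also note a C8-C1 bond order of 0.98. C3-C1 has covered 87% of the way to its product bond order. C7-C3 has covered 42% of the way to its product bond order, and C7-C8 has covered 38% of the way to its product bond order. At the transition state, C3-C1 is further along than C7-C3, and at the transition state, C7-C8 is less advanced than C3-C1. The path runs in one stage, with a synchronicity of 0.72 at the transition state. On average the three forming and breaking bonds stand at 55% of their change in bond order at the transition state. The blind forecast that the transition state would be central holds: the transition state is central.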